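`CC(=O)[C:9]#[N+:7][N-:1]C.FC(F)(F)[C:4]#[N:5]`

Look first at the groups. In the first molecule C9 carries an acetyl group and N1 carries a methyl group, while N7 bears the positive formal charge and N1 the negative one. In the second molecule C4 carries a trifluoromethyl group, and N5 carries no further group. Here is the reaction as drawn: `CC(=O)[C:9]#[N+:7][N-:1]C.FC(F)(F)[C:4]#[N:5]>>CC(=O)[c:9]1[n:7][n:1](C)[c:4](C(F)(F)F)[n:5]1`. The step drawn here, read from left to right, is a 1,3-dipolar cycloaddition of a nitrile imine to a nitrile. C9-N5 and N1-C4 are the two new bonds. The product has a ring of five atoms.

So what is the barrier of this step? You have one saddle point, but how many numbers can you quote for it? And where do you start counting?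

Start with the convention: barriers are counted from the separated molecules; unless something else is named they are given in electronic energy, in the gas phase, at ωB97M-V/def2-TZVP//B3LYP-D3(BJ)/def2-SVP. On that footing the step has a barrier in electronic energy above the separated molecules at ωB97M-V/def2-TZVP//B3LYP-D3(BJ)/def2-SVP in the gas phase that comes to 2.8 kcal/mol.

Now bring in the zero-point energy. The step then has a barrier in electronic energy with zero-point energy above the separated molecules at ωB97M-V/def2-TZVP//B3LYP-D3(BJ)/def2-SVP in the gas phase that comes to 3.7 kcal/mol.

The enthalpy of activation is the difference in enthalpy between the transition state and the reactants. For this step you find a barrier in enthalpy above the separated molecules at ωB97M-V/def2-TZVP//B3LYP-D3(BJ)/def2-SVP in the gas phase that comes to 3.3 kcal/mol.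

Next comes free energy, where the calculation has a barrier in free energy (harmonic, 1 atm) above the separated molecules at ωB97M-V/def2-TZVP//B3LYP-D3(BJ)/def2-SVP in the gas phase that comes to 15.9 kcal/mol. What about the low modes? Their treatment leaves you with a barrier in free energy (low modes after Grimme, 1 atm) above the separated molecules at ωB97M-V/def2-TZVP//B3LYP-D3(BJ)/def2-SVP in the gas phase that comes to 16.6 kcal/mol. And the standard state? The two counts at the other standard state are a barrier in free energy (harmonic, 1 M) above the separated molecules at ωB97M-V/def2-TZVP//B3LYP-D3(BJ)/def2-SVP in the gas phase that comes to 14.0 kcal/mol and a barrier in free energy (low modes after Grimme, 1 M) above the separated molecules at ωB97M-V/def2-TZVP//B3LYP-D3(BJ)/def2-SVP in the gas phase that comes to 14.7 kcal/mol.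

Up to now the zero has been the separated molecules. But the two partners also form a complex at the reactant end of the path. What do you get if the count begins there? The step has a barrier in electronic energy above the complex of the two partners at ωB97M-V/def2-TZVP//B3LYP-D3(BJ)/def2-SVP in the gas phase that comes to 8.6 kcal/mol. With the low modes treated, the same zero gives a barrier in free energy (low modes after Grimme, 1 atm) above the complex of the two partners at ωB97M-V/def2-TZVP//B3LYP-D3(BJ)/def2-SVP in the gas phase that comes to 10.2 kcal/mol.

How far apart do the two zeros lie? Counted from the complex of the two partners the barrier in electronic energy at B3LYP-D3(BJ)/def2-SVP in the gas phase is 8.5 kcal/mol higher than counted from the separated molecules. Keep basis-set superposition in mind: with a double-zeta basis, partners that sit close use each other's basis functions, so the complex and the saddle point both come out a few kcal/mol too low relative to the separated molecules.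

Where does the step lead? The path shows a reaction energy in electronic energy between the minima at the two ends of the path at B3LYP-D3(BJ)/def2-SVP in the gas phase that comes to -81.4 kcal/mol. It also shows a reaction energy in electronic energy between the minima at the two ends of the path at ωB97M-V/def2-TZVP//B3LYP-D3(BJ)/def2-SVP in the gas phase that comes to -86.7 kcal/mol.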